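Look with me at the step as drawn: `CC(=O)/[CH:8]=[N+:5](/C)[O-:3].O=[N+]([O-])/[CH:6]=[CH:1]/C(F)(F)F>>CC(=O)[C@H:8]1[N:5](C)[O:3][C@H:6]([N+](=O)[O-])[C@H:1]1C(F)(F)F`. What sits on the reacting atoms? On the left, C8 carries an acetyl group and is doubly bonded to N5. N5 carries a methyl group and O3, with a positive formal charge on N5 and a negative one on O3. On the right, the double bond C1-C6 has the trifluoromethyl group on C1 and the nitro group on C6.

As drawn, from left to right, this step is a 1,3-dipolar cycloaddition of a nitrone to an alkene.

Which bonds change as drawn? C8-C1 forms and O3-C6 forms. C8-N5 drops to a single bond and C1-C6 drops to a single bond. The product `CC(=O)[C@@H]1[C@H](C(F)(F)F)[C@@H]([N+](=O)[O-])ON1C` holds a five-membered ring.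

What would you expect from these structures alone? The forecaster reasoned that the acetyl group makes C8 a weaker nucleophile than in a simple nitrone. It judged the alkene strongly electron-poor. Such a pair should have a barrier somewhat above that of simple nitrone additions, and the activation of the alkene should partly compensate. Two new single bonds should replace one carbon-carbon pi bond and the pi system of the nitrone, and that exchange should make the step clearly downhill. The forecaster expected the substituted ring and the lost conjugation to moderate that descent.

Now to the numbers: unless something else is named, barriers are counted from the separated molecules and given in electronic energy, in the gas phase, at ωB97M-V/def2-TZVP//B3LYP-D3(BJ)/def2-SVP. For this endo saddle point, with the acetyl carbonyl group s-trans to the C8-N5 double bond, the calculation finds a 9.1 kcal/mol barrier above the separated molecules, in electronic energy at ωB97M-V/def2-TZVP//B3LYP-D3(BJ)/def2-SVP in the gas phase. The blind forecast of 14.0 kcal/mol for the barrier in electronic energy above the separated molecules at ωB97M-V/def2-TZVP//B3LYP-D3(BJ)/def2-SVP in the gas phase was 4.9 kcal/mol too high.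

What happens as you change the kind of energy? With zero-point energy you have a 10.3 kcal/mol barrier above the separated molecules, in electronic energy with zero-point energy at ωB97M-V/def2-TZVP//B3LYP-D3(BJ)/def2-SVP in the gas phase. Enthalpy comes next, with a 9.7 kcal/mol barrier above the separated molecules, in enthalpy at ωB97M-V/def2-TZVP//B3LYP-D3(BJ)/def2-SVP in the gas phase. Free energy brings you to a 24.5 kcal/mol barrier above the separated molecules, in free energy (harmonic, 1 atm) at ωB97M-V/def2-TZVP//B3LYP-D3(BJ)/def2-SVP in the gas phase.

What is the treatment of low modes after Grimme? Each vibration's entropy is placed between that of a harmonic oscillator and that of a free rotor, the softer vibrations closer to the rotor, while zero-point energy and enthalpy stay harmonic. That treatment gives a 24.9 kcal/mol barrier above the separated molecules, in free energy (low modes after Grimme, 1 atm) at ωB97M-V/def2-TZVP//B3LYP-D3(BJ)/def2-SVP in the gas phase.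

Now change the standard state. The harmonic treatment gives a 22.6 kcal/mol barrier above the separated molecules, in free energy (harmonic, 1 M) at ωB97M-V/def2-TZVP//B3LYP-D3(BJ)/def2-SVP in the gas phase. The treatment of low modes gives a 23.0 kcal/mol barrier above the separated molecules, in free energy (low modes after Grimme, 1 M) at ωB97M-V/def2-TZVP//B3LYP-D3(BJ)/def2-SVP in the gas phase.

And the method? With the saddle point and the minima on both sides kept as optimised at B3LYP-D3(BJ)/def2-SVP, the barrier in electronic energy above the separated molecules in the gas phase comes to 2.8 kcal/mol at B3LYP-D3(BJ)/def2-SVP, 8.7 kcal/mol at PBE0-D3(BJ)/def2-TZVP, 4.6 kcal/mol at ωB97X-D/def2-SVP, 12.7 kcal/mol at ωB97X-D/def2-TZVP and 9.1 kcal/mol at ωB97M-V/def2-TZVP. Now set each against the level that produced the geometries. To begin with, going from B3LYP-D3(BJ)/def2-SVP to PBE0-D3(BJ)/def2-TZVP//B3LYP-D3(BJ)/def2-SVP, in electronic energy in the gas phase, raises the barrier, counted from the separated molecules, by 5.9 kcal/mol. Next, going from B3LYP-D3(BJ)/def2-SVP to ωB97X-D/def2-SVP//B3LYP-D3(BJ)/def2-SVP, in electronic energy in the gas phase, raises the barrier, counted from the separated molecules, by 1.8 kcal/mol. Finally, going from B3LYP-D3(BJ)/def2-SVP to ωB97X-D/def2-TZVP//B3LYP-D3(BJ)/def2-SVP, in electronic energy in the gas phase, raises the barrier, counted from the separated molecules, by 9.9 kcal/mol.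

Where does the step lead? The path ends with a -27.5 kcal/mol reaction energy between the minima at the two ends of the path, in electronic energy at ωB97M-V/def2-TZVP//B3LYP-D3(BJ)/def2-SVP in the gas phase. You also have a -19.6 kcal/mol reaction energy between the minima at the two ends of the path, in electronic energy at B3LYP-D3(BJ)/def2-SVP in the gas phase. The calculation adds a -36.3 kcal/mol reaction energy between the separate, relaxed molecules of the two sides, in electronic energy at ωB97M-V/def2-TZVP//B3LYP-D3(BJ)/def2-SVP in the gas phase. The blind forecast of -22.0 kcal/mol for the reaction energy in electronic energy between the separate, relaxed molecules of the two sides at ωB97M-V/def2-TZVP//B3LYP-D3(BJ)/def2-SVP in the gas phase was 14.3 kcal/mol too high.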